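The forecaster could see the two drawn structures, `C[C@@H]1OC[C@H:6]([CH3:5])[O:4]1` and `CC1OC[CH2:6][CH2:5][O:4]1`, and the list of the four bonds that change. It could see neither a geometry of the saddle point nor an energy.

The drawings alone say this much. In the reactant, C6 is a carbon of a five-membered ring that holds two oxygens, O4 is one of those oxygens and is bonded to C6, and C5 is the methyl carbon that hangs on C6 and carries H5. In the product, O4 is bonded to C5, the former H5 is bonded to C6, and C5 has become a ring member, so the ring now counts six atoms. Two bonds form, C6-H5 and C5-O4. Two bonds break, C5-H5 and C6-O4. The four reacting atoms make a ring of four at the transition state.

The forecaster pictured the hydrogen and the oxygen trading places over the bond between C5 and C6 in one event. It reasoned that both groups would have to bridge the same two carbons at once. Both partial bonds to hydrogen should then be stretched beyond a normal carbon-hydrogen bond, and both partial carbon-oxygen bonds should be long and weak. The forecaster thought that a ring oxygen would be a poor migrating group, in the mistaken belief that its lone pairs would win nothing from bridging, when in fact a lone pair can help an oxygen to bridge two carbons. It reasoned that neither the other oxygen of the ring nor the methyl group on the acetal carbon would help. The barrier was therefore expected to be very high, of the kind that a plain alkane would need for such a swap. The forecaster judged the two cyclic acetals to be close in stability, so it expected a near-symmetric exchange and a central transition state. Its guesses for the stretched C5-H5 bond and for the forming C5-O4 bond were made with that symmetric exchange in mind.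

The saddle point and the energies at B97-D3/def2-mSVP are those of the data set of Grambow, Pattanaik and Green: electronic energies in the gas phase, each side as the set optimised it. The set checked that the motion of the imaginary mode fits the bonds that change and reports no path followed down from the saddle point. Bond orders (Wiberg, IAO basis) and IAO charges are ours, at B3LYP-D3(BJ)/def2-SVP on the set's geometries, as is any energy named at that level.

The geometry comes before the energies. The two bonds that break show a C5-H5 distance of 1.10 Å in the reactant and a C6-O4 distance of 1.44 Å. The saddle point that the calculation gives has 1.33 Å for C6-H5 and 2.41 Å for C5-O4 and 1.52 Å for C5-H5 and 2.18 Å for C6-O4 at the transition state. The two new bonds show a C6-H5 distance of 1.10 Å in the product and a C5-O4 distance of 1.43 Å.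

The bond orders tell how much of each bond is there at the saddle point. On the two bonds that form: the bond order of C6-H5 at the transition state, 0.48, is larger than that of C5-O4, 0.24. On the two that break: the bond order of C6-O4 at the transition state, 0.19, is smaller than that of C5-H5, 0.36. As shares of the change, C6-O4 has made 82% of its change in bond order at the transition state, and C5-O4 has made 24% of its change in bond order. For all four, on average the four forming and breaking bonds stand at 55% of their change in bond order. The oxygen is also worth a look: the calculation gives O4 with a charge of -0.41 e in the reactant and O4 with a charge of -0.64 e at the transition state.

Now the energies. The calculation gives a barrier above the reactant that comes to 95.5 kcal/mol. Between the two acetals it gives a reaction energy of 2.5 kcal/mol. For the way back it gives a reverse barrier of 93.0 kcal/mol above the product.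

That leaves the verdicts, item by item. On the position of the saddle point: the blind forecast that the transition state would be central holds: this is a central transition state. On the bond from the methyl carbon to hydrogen: the blind forecast of 1.35 Å for C5-H5 at the transition state was 0.17 Å too short. On the new bond to oxygen: the forecast of 2.00 Å for C5-O4 was 0.41 Å too short. On the height of the climb: the blind forecast of 78.0 kcal/mol for the barrier was 17.5 kcal/mol too low.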